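Three bonds are at stake in `CO/[CH:7]=[CH:9]/[CH2:8][B:5](OC)OC.FC(F)[CH:1]=[O:3]>>CO[C@@H:7]([CH:9]=[CH2:8])[C@@H:1](C(F)F)[O:3][B:5](OC)OC`: C7-C1 forms, B5-O3 forms, C8-B5 breaks. I read the ends of the step. On the left, C7 carries a methoxy group and a double bond to C9. C8 carries the boron, and B5 holds two methoxy groups. In the aldehyde, C1 carries the difluoromethyl group and a double bond to O3.

Now the neighbouring bonds. C7-C9 drops to a single bond. C9-C8 rises to a double bond. O3-C1 drops to a single bond. On the right, C8 is a terminal methylene, and the boron sits on O3. C7 keeps its methoxy group and is now joined to C1.

The step drawn here, read from left to right, is an allylboration of an aldehyde.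

I need the saddle point. It was optimised at B3LYP-D3(BJ)/def2-SVP, and so were the minima on both sides. There the reacting atoms form a ring of six atoms, in a boat shape. Every other level is a single point on these geometries.

Three questions are open. What does each other level do to the barrier? How high is the barrier at each level? What is the reaction energy at each level?

I fix the convention now: barriers are counted from the separated molecules; unless something else is named they are given in electronic energy, in the gas phase, at B3LYP-D3(BJ)/def2-SVP.

I take the shifts one level at a time. The basis set stays and the dispersion term goes. Set against B3LYP-D3(BJ)/def2-SVP, B3LYP/def2-SVP//B3LYP-D3(BJ)/def2-SVP raises the barrier, counted from the separated molecules, by 9.7 kcal/mol, both in electronic energy in the gas phase.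

Next I change the functional and the basis set at once. Set against B3LYP-D3(BJ)/def2-SVP, ωB97X-D/def2-TZVP//B3LYP-D3(BJ)/def2-SVP raises the barrier, counted from the separated molecules, by 12.6 kcal/mol, both in electronic energy in the gas phase.

Now the barriers themselves. In the calculation, with the saddle point and the minima on both sides kept as optimised at B3LYP-D3(BJ)/def2-SVP, the barrier in electronic energy above the separated molecules in the gas phase comes to 3.6 kcal/mol at B3LYP-D3(BJ)/def2-SVP, 13.3 kcal/mol at B3LYP/def2-SVP and 16.2 kcal/mol at ωB97X-D/def2-TZVP.

That leaves the reaction energies, and I keep the same order of levels.

I begin at the geometry's own level, which yields a -50.6 kcal/mol reaction energy in electronic energy between the separate, relaxed molecules of the two sides at B3LYP-D3(BJ)/def2-SVP in the gas phase. Next comes a -44.4 kcal/mol reaction energy in electronic energy between the separate, relaxed molecules of the two sides at B3LYP/def2-SVP//B3LYP-D3(BJ)/def2-SVP in the gas phase. I close with a -44.9 kcal/mol reaction energy in electronic energy between the separate, relaxed molecules of the two sides at ωB97X-D/def2-TZVP//B3LYP-D3(BJ)/def2-SVP in the gas phase.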